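`N#C[C:4]1(C#N)[CH2:2][N:3]1c1c(F)c(F)c(F)c(F)c1F`

Two bonds carry the whole change here, C4-C2 and N3-C2, and you can find both in the reaction as drawn: `N#C[C:4]1(C#N)[CH2:2][N:3]1c1c(F)c(F)c(F)c(F)c1F>>N#C[C-:4](C#N)[N+:3](c1c(F)c(F)c(F)c(F)c1F)=[CH2:2]`. As drawn, from left to right, this step is a ring opening of an aziridine to an azomethine ylide.

What do you have on the left? You have a neutral molecule with two rings. One is the three-membered ring of C2, N3 and C4. The other is a benzene ring attached to N3, with a fluorine atom on each of its five remaining carbons.

What sits at the reacting atoms? C2 is a methylene carbon with its two hydrogens. C4 carries two cyano groups and has no hydrogen. N3 carries the pentafluorophenyl group, and its other two bonds lie in the three-membered ring.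

Which bond goes? C4-C2 breaks, and it is the one bond that breaks in this step. Is a bond made between atoms that were apart on the left? Compare the two sides and you will find none. What you find is N3-C2, drawn as a single bond on the left, which rises to a double bond on the right. The two cyano groups and the fluorinated ring are drawn the same on both sides.

And what is new on the right? The three-membered ring has opened. N3 now bears a formal positive charge and stands between the methylene carbon C2, the pentafluorophenyl group and C4. C4 bears a formal negative charge alongside its two cyano groups.

Counted from the reactant at its lowest located minimum: electronic energies, gas phase, geometries from B3LYP-D3(BJ)/def2-SVP throughout. Between B3LYP-D3(BJ)/def2-SVP and B3LYP-D3(BJ)/def2-TZVP this step's barrier moves by +1.0 kcal/mol: from 29.2 kcal/mol to 30.2 kcal/mol. The 57 steps of its class computed alike show +0.6 kcal/mol in the median for that change, eight of ten between 0.0 kcal/mol and +0.6 kcal/mol: this step lies over the upper end of that span. In eight of ten or more of these steps the class's median, added to the barrier at B3LYP-D3(BJ)/def2-SVP, gave the barrier at B3LYP-D3(BJ)/def2-TZVP to within 0.6 kcal/mol: on a next step of the class computed alike allow for that much. For this step the sum is 29.8 kcal/mol and the barrier at B3LYP-D3(BJ)/def2-TZVP 30.2 kcal/mol: 0.4 kcal/mol apart, within the allowance. This step's barrier is better taken from ωB97M-V/def2-TZVP, which on the same geometries gives 38.5 kcal/mol.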